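`O=c1c2ccccc2n2c3c(c4ccccc4n12)[C:2](=[O:7])CC3.[FeH2:9]<-1<-2(<-[P:5](C(C)C)(CC[NH:3]1CC[P:1]2(C(C)C)C(C)C)C(C)C)<-[C-]#[O+]`

On both sides of the step, Fe9 keeps H9a, P1, P5 and N3, and the fused ring system of the ketone stays whole. You asked what actually moves here, and the drawing is the place to start, with your eye on Fe9 and C2.

`O=c1c2ccccc2n2c3c(c4ccccc4n12)[C:2](=[O:7])CC3.[FeH2:9]<-1<-2(<-[P:5](C(C)C)(CC[NH:3]1CC[P:1]2(C(C)C)C(C)C)C(C)C)<-[C-]#[O+]>>[FeH+:9]<-1<-2(<-[P:5](C(C)C)(C(C)C)CC[NH:3]1CC[P:1]2(C(C)C)C(C)C)<-[C-]#[O+].O=c1c2ccccc2n2c3c(c4ccccc4n12)[C@H:2]([O-:7])CC3`

In the drawing an arrow marks a bond for which the ligand gives both electrons. Read the metal first: the ligands on Fe9 at the start include carbon monoxide and an amine pincer with two diisopropylphosphino arms, and H9a and H9b sit on it as well. The partner is a ring ketone, with C2 carrying O7 and joined to an aromatic ring system. The step is the shift of a hydride from a pincer complex of iron to a carbonyl group, as far as the ion pair. As the drawing has it, C2-H9b forms, and Fe9-H9b breaks. After the step the drawing puts a negative charge on O7 and a positive charge on Fe9. Both energies and geometries are those of a neural network potential, OrbMol v2. The two drawn molecules lie together as one complex at the start. The complex was taken as a singlet throughout.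

The forecaster was given the drawing, the kind of step, the method and a note on the starting form, but no number. The forecaster judged that H9a and H9b, opposite each other on the metal, pushed hard on each other, which left H9b loose and hydridic. It reasoned, mistakenly, that carbon monoxide, taking electron density from the metal, would help stabilise the cationic fragment, when such withdrawal in fact favours the neutral dihydride; it also reasoned that H9a, a strong donor, would support the metal at the site H9b vacated. It expected H3 to hydrogen-bond to O7, ever more strongly as charge built on the oxygen, which would lower the barrier and hold the ion pair together. It granted that separating charge cost energy, but reasoned that the tight pair, with that bond and the pull of the cationic metal, would repay most of it. It mistakenly regarded C2 as a good acceptor, a strained ring carbonyl on an electron-poor fused system, with only a little lost to conjugation, though the ketone is really a vinylogous amide, deactivated by donation from a ring nitrogen. It therefore expected a modest barrier, a step just uphill, and a fairly early to middling saddle point, with H9b still far from C2 and only moderately pulled from Fe9.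

Now turn from that reasoning to the calculation, and take the energies first. OrbMol v2 was fitted to ωB97M-V/def2-TZVPD, and a small network trained at this level on like steps corrected its electronic energies. The electronic energies hold no zero-point energy, and a hydrogen moves in this step. The measure is gas-phase electronic energy, from the starting form. The transfer of H9b takes a climb of 15.2 kcal/mol to the saddle point. Just one starting arrangement and conformer of the partners was followed. On the barrier the forecaster said 10.0 kcal/mol, which is 5.2 kcal/mol too low. The end lies 13.7 kcal/mol above the start. The ion pair then faces a barrier of 1.5 kcal/mol for the way back. One barrier of the step, forward or back, lies near the method's error. The guess for the end minus the start, 3.0 kcal/mol, ended up 10.7 kcal/mol too low.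

Distances come next, and they place H9b along its path between Fe9 and C2. At the transition state C2-H9b stands at 1.53 Å, and Fe9-H9b measures 1.69 Å at the transition state. On C2-H9b at the transition state the forecaster named 1.70 Å, which is 0.17 Å too long. The guess for Fe9-H9b in the transition structure, 1.63 Å, lay 0.06 Å too short. The hydrogen on nitrogen and the oxygen of the ketone form the other contact to watch. O7···H3 is 1.95 Å in the transition structure, and at the saddle point N3-H3 is 1.03 Å. O7-C2 comes to 1.26 Å at the transition state. The rest of the shell around the metal reads as follows. Fe9-H9a is 1.53 Å in the transition structure, and Fe9-P5 is 2.22 Å in the transition structure. Fe9-P1 measures 2.21 Å at the saddle.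

Last, look at where the step finishes. At the end H9b still bridges to Fe9, a contact that is not drawn. At the end H3 is still on N3 and holds O7, and the two ions lie together as a pair. No bond lengths are given for the start and the end, as too few were checked.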